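The drawing `Fc1c(F)c(F)c(-c2cnc[c:8]([N:4]=[N+:6]=[N-:7])[n:1]2)c(F)c1F>>Fc1c(F)c(F)c(-c2cnc[c:8]3[n:4][n:6][n:7][n:1]23)c(F)c1F` asks for one bond to be made, N1-N7, and for none to be broken. As drawn, from left to right, this step is an azide-tetrazole ring closure. The reactant is built on a pyrazine, a six-membered ring with two nitrogen atoms set opposite each other, and N1 is one of these two. In the reactant, N1 is bonded to two ring carbons. One of them is C8, and the other bears a pentafluorophenyl group, a benzene ring with five fluorine atoms and no hydrogen. C8 carries the azide group through N4, and the group runs on as a chain of three nitrogen atoms, N4, N6 and N7, drawn with two double bonds. N6 has a formal positive charge and N7, the end of the chain, a formal negative charge; N7 is bonded to N6 alone. N1 and N4 are both attached to C8, so a link from N7 to N1 closes a ring. In the product, N1-N7 is that new bond, and a five-membered tetrazole ring of C8, N4, N6, N7 and N1 shares the atoms C8 and N1 with the six-membered ring. N1 now bears three ring bonds, two to carbon and one to N7, and the drawing of the product carries no formal charges. Barriers from the reactant at its lowest located minimum, in electronic energy, in the gas phase, on geometries optimised at B3LYP-D3(BJ)/def2-SVP. 24.9 kcal/mol at M06-2X/def2-TZVP, 21.4 kcal/mol at ωB97M-V/def2-TZVP: this step's barrier moves by -3.5 kcal/mol between the two. For that change the class's median is -3.4 kcal/mol over 430 steps computed alike; eight of ten lie between -3.6 kcal/mol and -2.9 kcal/mol; this step lies inside that span. The barrier at ωB97M-V/def2-TZVP of a next step computed alike is estimated by its barrier at M06-2X/def2-TZVP with the class's median added, give or take 0.5 kcal/mol: eight of ten or more of the steps counted came within the allowance. The bare distance between this step's two barriers is 3.5 kcal/mol; after the median is added the sum, 21.5 kcal/mol, stands 0.1 kcal/mol away, within the allowance. This step does not belong to the 430 steps counted.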